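What becomes of the five-membered ring in `N[n:4]1[cH:3][n:2][cH:5][c:8]1O>>N/[N:4]=[C:8](\O)[CH:5]1[N:2]=[CH:3]1`, and how high is the barrier of that step?

C3-C5 has to form and N4-C3 has to break. A class here gathers steps in which the same bonds change; in this step a carbon-carbon bond forms, an aromatic carbon-nitrogen bond breaks, two aromatic carbon-nitrogen bonds become double bonds, an aromatic carbon-carbon bond becomes a single bond and an aromatic carbon-nitrogen bond becomes a single bond; its fellow members are steps that start from one molecule, from two public data sets, recomputed here. Of a structure only the changing bonds, and which of them have an atom in common, decide on membership; 9 non-hydrogen atoms is the largest member's size.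

Look at the reactant, `N[n:4]1[cH:3][n:2][cH:5][c:8]1O`, as it is drawn. Its ring runs from N4 to C3, on to N2, to C5 and to C8, and C8 closes back onto N4: three carbons and two nitrogens in five ring atoms. N4 carries an amino group, and its neighbour C8 carries a hydroxyl group. C3 and C5 each bear one hydrogen, and N2 bears neither a hydrogen nor a group. N2 stands between C3 and C5, so the new bond C3-C5 closes a three-membered ring of C3, N2 and C5. N4-C3 is lost, so the five-membered ring opens. C8-C5 drops to a single bond, and C5-N2 drops to a single bond. N4-C8 rises to a double bond, and C3-N2 rises to a double bond. The product, `N/[N:4]=[C:8](\O)[CH:5]1[CH:3]=[N:2]1`, has the three-membered ring as its new feature, and C5 in that ring now bears one hydrogen and an open chain: C8 with its hydroxyl group, doubly bonded to N4 with its amino group.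

B3LYP-D3(BJ)/def2-SVP for energies, geometries and harmonic frequencies alike, an ideal gas at 298.15 K and 1 atm; in this class one molecule passes through the saddle point, and barriers count from the minimum at the reactant end of the path. The Gibbs free energy of activation is the electronic barrier plus the changes in zero-point energy and thermal enthalpy, plus the entropy term, which is minus the temperature times the change in entropy. -4.2 kcal/mol: that is the correction of this step, whose barrier is 96.1 kcal/mol in electronic energy and 91.9 kcal/mol in free energy. One molecule keeps its translation and nearly all its rotation: the entropy term alone comes to -0.9 kcal/mol. Over 51 counted steps of the class: a median correction of -4.2 kcal/mol, -5.1 kcal/mol to -3.2 kcal/mol for four in five; this step's correction lies inside that range. With 4.2 kcal/mol taken off, the electronic barrier met the barrier in free energy within 1.0 kcal/mol in at least four of five counted steps; the same serves for a further step of the class. Here: 96.1 kcal/mol less 4.2 kcal/mol leaves 91.9 kcal/mol, against 91.9 kcal/mol computed: 0.0 kcal/mol apart, inside the margin.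

How often such an estimate holds was counted on some computed cases of the class; for further cases it may hold less often.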